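Groups around the reacting atoms, read off `CS[C:5](=[S:4])[O:6][CH2:3]/[CH:9]=[CH:2]/c1ccoc1>>CS[C:5]([S:4][C@@H:2](c1ccoc1)[CH:9]=[CH2:3])=[O:6]`: on the left, C3 is a methylene carbon bound to O6 and to the alkene carbon C9, and the other alkene carbon, C2, carries the furan ring. O6 sits on C5, which also bears the thione sulfur S4 and the methylthio group. On the right, C2 is a stereocentre bearing S4, the furan ring and a vinyl group made of C9 and C3, while C5 carries O6 as a carbonyl oxygen and keeps the methylthio group.

As drawn, from left to right, this step is a [3,3] rearrangement of an O-allylic thiono compound to the S-allylic thiolo compound, drawn as one step.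

Going through the drawing bond by bond: S4-C2 forms and O6-C3 breaks. C5-O6 rises to a double bond and S4-C5 drops to a single bond. C3-C9 rises to a double bond and C9-C2 drops to a single bond. The furan ring and the methylthio group stay as drawn. At the saddle point, the reacting atoms S4, C5, O6, C3, C9 and C2 form a ring of six atoms, and the shape is a chair.

The saddle point and the minima on both sides were optimised at B3LYP-D3(BJ)/def2-SVP in gas phase. The other two levels are single points on those geometries.

Open questions for these notes: how high is the barrier at the geometry's own level? What do PBE0-D3(BJ)/def2-TZVP and ωB97X-D/def2-TZVP give for this same saddle point, and how large is each shift? Does the reaction energy change with the level as well?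

Energies are given in electronic energy at B3LYP-D3(BJ)/def2-SVP in the gas phase and a barrier is counted from the reactant at its lowest located minimum, unless something else is named.

For the step itself, the calculation gives a barrier of 22.6 kcal/mol in electronic energy above the reactant at its lowest located minimum at B3LYP-D3(BJ)/def2-SVP in the gas phase. The two ends of the step are tied by a reaction energy of -8.5 kcal/mol in electronic energy between the reactant and the product, each at its lowest located minimum at B3LYP-D3(BJ)/def2-SVP in the gas phase.

Now the single points, one level at a time. The saddle point here has a barrier of 25.2 kcal/mol in electronic energy above the reactant at its lowest located minimum at PBE0-D3(BJ)/def2-TZVP//B3LYP-D3(BJ)/def2-SVP in the gas phase. In electronic energy in the gas phase, the change from B3LYP-D3(BJ)/def2-SVP to PBE0-D3(BJ)/def2-TZVP//B3LYP-D3(BJ)/def2-SVP raises the barrier, counted from the reactant at its lowest located minimum, by 2.6 kcal/mol. For the two ends, this round of single points yields a reaction energy of -10.1 kcal/mol in electronic energy between the reactant and the product, each at its lowest located minimum at PBE0-D3(BJ)/def2-TZVP//B3LYP-D3(BJ)/def2-SVP in the gas phase.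

On to the remaining level, where the same saddle point has a barrier of 28.9 kcal/mol in electronic energy above the reactant at its lowest located minimum at ωB97X-D/def2-TZVP//B3LYP-D3(BJ)/def2-SVP in the gas phase. In electronic energy in the gas phase, the change from B3LYP-D3(BJ)/def2-SVP to ωB97X-D/def2-TZVP//B3LYP-D3(BJ)/def2-SVP raises the barrier, counted from the reactant at its lowest located minimum, by 6.3 kcal/mol. The two ends of the step then come out with a reaction energy of -10.0 kcal/mol in electronic energy between the reactant and the product, each at its lowest located minimum at ωB97X-D/def2-TZVP//B3LYP-D3(BJ)/def2-SVP in the gas phase.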